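`c1cc(/[CH:6]=[CH:9]\[CH2:2][O:4][CH:3]=[CH2:5])ccn1`

The ring of atoms in which the bonds change holds six atoms, running C5, C3, O4, C2, C9, C6 and back to C5. All six belong to one molecule, the ether `C=COC/C=C\c1ccncc1`, which with its labels reads `c1cc(/[CH:6]=[CH:9]\[CH2:2][O:4][CH:3]=[CH2:5])ccn1`. O4 is the ether oxygen. On one side it carries a vinyl group, with C3 as the carbon bound to oxygen and C5 as the terminal methylene end. On the other side it carries the methylene carbon C2, which is attached to the alkene carbon C9. The partner of C9 in that alkene is C6, and C6 bears the one substituent of the chain: a pyridine ring, attached through the ring carbon opposite the nitrogen. The pyridine ring and C2 stand on the same side of the alkene as drawn. C3, C9 and C6 each carry one hydrogen, whereas C5 and C2 each carry two. The pyridine nitrogen lies outside the ring of reacting atoms.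

In the one step drawn, a new bond C5-C6 forms and the O4-C2 bond breaks. In the same step, C3-O4 rises to a double bond and C2-C9 rises to a double bond, while C5-C3 drops to a single bond and C9-C6 drops to a single bond. The product is `C=C[C@@H](CC=O)c1ccncc1`, with the labels `c1cc([C@H:6]([CH2:5][CH:3]=[O:4])[CH:9]=[CH2:2])ccn1`. In it, C3 and O4 make up an aldehyde group, and O4 is attached to C3 alone. C5 is the methylene carbon between that aldehyde group and C6. C9 and C2 make up a new vinyl group, attached to C6 through C9, with C2 as its terminal methylene end. The pyridine ring stays on C6, attached through the same ring carbon. C6 thus holds one hydrogen, the pyridine ring, the vinyl group and the chain that ends in the aldehyde. These four groups differ, so C6 is a stereocentre, and the product is drawn with one configuration at it.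

As drawn, this reaction is a Claisen-type [3,3]-sigmatropic rearrangement of an allyl vinyl or allyl aryl ether, sulfide or amine; a card of that class is counted over 49 such reactions that we have computed ourselves, each with a path that joins its two ends; all of them are computed here along the path that passes through a boat-shaped saddle point, start from a 6-substituted allyl vinyl ether, and vary in the (Z) group on the end carbon of the allyl part. A barrier counts from the minimum at the reactant end of the path; all energies are electronic, at ωB97M-V/def2-TZVP//B3LYP-D3(BJ)/def2-SVP in the gas phase. From 37.4 kcal/mol to 41.1 kcal/mol run the middle eight tenths of the card's barriers; the median of all is 39.8 kcal/mol. The card's test on itself: each member is left out in turn and given the median of the others; the mean absolute error is 1.4 kcal/mol, and 82% of the estimates lie within two kcal/mol. Made without this reaction, the estimate is 39.6 kcal/mol. Its calculated barrier is 40.5 kcal/mol. This barrier lies inside the span in which eight of ten of the card's barriers lie. The estimate came out 0.9 kcal/mol too low, a miss about as large as the card's mean error of 1.4 kcal/mol. At the saddle point, C5-C6: between 2.44 Å and 2.52 Å in eight of ten of the card's reactions, 2.49 Å by the card's estimate, 2.48 Å in the calculation; O4-C2: between 1.97 Å and 2.10 Å in eight of ten of the card's reactions, 2.03 Å by the card's estimate, 2.02 Å in the calculation. Judged by how far the bond changes have come, the transition state is central.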